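`O=[C:8]1[CH2:1][CH:2]=[C:7]1Oc1ccccc1`

Look at the four-membered ring in the reactant, and start with what sits on it. C8 carries the ketone oxygen as a carbonyl group. Next to it in the ring stands C7, which bears the phenoxy group through its oxygen, and C7 is joined by a double bond to C2. C2 carries one hydrogen, and C1, the methylene carbon, closes the ring back to C8. The carbonyl carbon therefore has two ring neighbours: C7 with the phenoxy group, and the methylene carbon C1. Here is the reaction as drawn: `O=[C:8]1[CH2:1][CH:2]=[C:7]1Oc1ccccc1>>O=[C:8]=[C:7](Oc1ccccc1)[CH:2]=[CH2:1]`. As drawn, from left to right, this step is an electrocyclic ring opening of a cyclobutenone to a vinylketene.

Now compare the two sides. On the left you see a single bond between C8 and C1, and on the right those two atoms are no longer joined: C8-C1 breaks. C8-C7 rises to a double bond, which gives C8 two double bonds, one to oxygen and one to C7. C2-C1 rises to a double bond, and C1 becomes a methylene end. C7-C2 drops to a single bond. The phenoxy group stays on C7 on both sides.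

Two conventions for what comes next. Energies are given in electronic energy at B3LYP-D3(BJ)/def2-SVP in the gas phase and a barrier is counted from the minimum at the reactant end of the path, unless something else is named. Bond orders are Wiberg bond orders in the IAO basis and charges are IAO charges.

The bond to watch is C8-C1, the one that breaks. What do you find in the middle of the stretch? The point at 50% of the stretch of the path in which the bonds change has an electronic energy at B3LYP-D3(BJ)/def2-SVP in the gas phase of 27.6 kcal/mol above the minimum at the reactant end of the path, with 2.08 Å for C8-C1 (bond order 0.53). Where does this bond reach the middle of its change? C8-C1 is half changed at 53% of the stretch of the path in which the bonds change. Where does the transition state lie? The transition state comes at 59% of that stretch. And how do you class that position? Judged by how far the bond change has come at the transition state, 59% (under 40% early, over 60% late), the transition state is central; the per cent of the stretch says where it lies on the way, which is another measure. How high is that saddle point? The calculation puts it at a 28.7 kcal/mol barrier at B3LYP-D3(BJ)/def2-SVP in the gas phase, in electronic energy, above the minimum at the reactant end of the path. Beside it stands a 32.5 kcal/mol barrier at ωB97M-V/def2-TZVP//B3LYP-D3(BJ)/def2-SVP in the gas phase, in electronic energy, above the minimum at the reactant end of the path. The path runs in one stage.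

Turn to C8-C1 once more. The point at 97% of the stretch of the path in which the bonds change has an electronic energy at B3LYP-D3(BJ)/def2-SVP in the gas phase of 17.4 kcal/mol above the minimum at the reactant end of the path, with 2.49 Å for C8-C1 (bond order 0.12). The point at 97% of that stretch is not the path's end: its energy stands 10.7 kcal/mol above the minimum at the product end of the path. For the step as a whole, you have a 6.7 kcal/mol reaction energy at B3LYP-D3(BJ)/def2-SVP in the gas phase, in electronic energy, between the minima at the two ends of the path.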